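`CC(C)/[CH:4]=[S+:8]/[O-:1].c1coc([CH:6]=[CH2:3])c1>>CC(C)[C@@H:4]1[S:8][O:1][C@H:6](c2ccco2)[CH2:3]1`

`CC(C)/[CH:4]=[S+:8]/[O-:1].Clc1cccc([CH:6]=[CH2:3])c1>>CC(C)[C@H:4]1[S:8][O:1][C@@H:6](c2cccc(Cl)c2)[CH2:3]1`

The two reactions drawn here belong to one class: read from left to right, each is a 1,3-dipolar cycloaddition of a sulfine (a thiocarbonyl oxide) to an alkene.

The sulfine is the same in the 2-furyl member and the 3-chlorophenyl member: carbon C4 carries one hydrogen and an isopropyl group and is double-bonded to sulfur S8, and S8 carries oxygen O1. As drawn, S8 has the positive formal charge and O1 the negative one. The alkene also has the same reacting part in both: a terminal methylene carbon, C3, double-bonded to C6, which carries one hydrogen and the group that differs.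

Two bonds form in each reaction. C4-C3 joins the sulfine carbon to the methylene end, and O1-C6 joins the oxygen to the substituted alkene carbon. The C4-S8 double bond drops to a single bond, and the C3-C6 double bond drops to a single bond. The formal charges on S8 and O1 are gone in the drawn product.

The one group that is changed sits directly on C6, an atom that takes on a new bond. In the 2-furyl member it is a furan ring, attached through the ring carbon next to the ring oxygen. In the 3-chlorophenyl member it is a benzene ring with a chlorine meta to the point of attachment, further off from the reacting atoms.

Each product is a saturated five-membered ring, read round as C4, S8, O1, C6 and C3, with the isopropyl group on C4 and the varied group on C6.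

Gaps of 1.0 kcal/mol or less are left uncalled; the numbers compared are electronic energies in the gas phase; both levels use one set of geometries, optimised at B3LYP-D3(BJ)/def2-SVP; the zero of both barriers is the separated molecules. At B3LYP-D3(BJ)/def2-SVP one finds a barrier of 3.0 kcal/mol for the 2-furyl member and of 3.5 kcal/mol for the 3-chlorophenyl member; with 0.5 kcal/mol between the two, the barriers are too close to call. For the 2-furyl member the barrier at ωB97M-V/def2-TZVP is 13.9 kcal/mol, for the 3-chlorophenyl member it is 15.3 kcal/mol: the 2-furyl member has the lower barrier, by 1.4 kcal/mol. Set against B3LYP-D3(BJ)/def2-SVP, ωB97M-V/def2-TZVP moves the 2-furyl member's barrier by +10.9 kcal/mol and the 3-chlorophenyl member's by +11.8 kcal/mol; the gap between the two, counted as the 3-chlorophenyl member's barrier less the 2-furyl member's, changes from +0.5 kcal/mol to +1.4 kcal/mol, by 0.9 kcal/mol. Taking the counted pairs of the class together, 450 pairs of 356 reactions, the median size of a barrier's move is 11.6 kcal/mol, that of a gap's move 0.7 kcal/mol; 1.2 kcal/mol or less is the move of eight gaps in ten; of the 302 pairs with a called gap at B3LYP-D3(BJ)/def2-SVP the order is the same at ωB97M-V/def2-TZVP for 254, the other way round for none and too close to call for 48; this pair is among those counted. For a further pair of this class, take the gap at B3LYP-D3(BJ)/def2-SVP as the estimate of the gap at ωB97M-V/def2-TZVP, usually to within 1.2 kcal/mol; a single barrier is another matter: its median move, 11.6 kcal/mol, is at least twice the gap's, 0.7 kcal/mol; these numbers are on the change of level alone, not on how true either level is. Here the gap moves by 0.9 kcal/mol, which is within the allowance of 1.2 kcal/mol; and an order that cannot be called at B3LYP-D3(BJ)/def2-SVP is called at ωB97M-V/def2-TZVP: the lower barrier is the 2-furyl member's.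

How often such an estimate holds was counted on some computed cases of the class; for further cases it may hold less often.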